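Two drawings to start from. `C/[C:3]([CH:10]=[C:5](O)O)=[CH:4]\N>>C[C:3]1=[CH:10][C:5](O)(O)[CH:4]1N` is the first reaction, and `C[C:9](=O)[OH:1].[H]/[N:12]=[C:8](/C)N>>C[C:9](=O)[NH:12][C@:8](C)(N)[OH:1]` is the second reaction. Do two barriers keep their order and their distance from each other when I go from electronic energy all the way to free energy?

I take the first reaction apart. One molecule goes in. It is an open chain of four carbons, C4, C3, C10, C5, with two double bonds drawn in it. C4 is one end. It bears an amino group and one hydrogen. C3 is next to it and bears a methyl group. C10 bears a hydrogen and nothing else. C5 is the other end and bears two hydroxyl groups. The double bonds are drawn between C4 and C3 and between C10 and C5. Now the product. The two chain ends are joined: C5-C4 forms. That is the one new bond, and no bond breaks. The rest is a shift of bond order. C3-C4 drops to a single bond. C5-C10 drops to a single bond. C3-C10 rises to a double bond. What I have at the end is a ring of four carbons with one double bond in it. The methyl group stands on that double bond, at C3. C5 now has four single bonds and still holds both hydroxyl groups. C4 still holds the amino group. All groups are kept; a chain has become a ring.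

Now the second reaction. Two molecules go in. One is acetic acid: C9 is its carboxyl carbon, with a methyl group, a doubly bonded oxygen and the hydroxyl oxygen O1. The other has C8 at its centre. C8 bears a methyl group, an amino group and, by a double bond, the nitrogen N12, which carries one hydrogen. Two bonds form. C9-N12 forms, and O1-C8 forms. One bond breaks: C9-O1 breaks. C8-N12 drops to a single bond. I follow the hydroxyl group. It leaves C9 and ends on C8, with its hydrogen still on O1. N12 keeps its hydrogen too and now links C9 and C8. At the end C9 is the carbonyl carbon of an amide. C8 has four single bonds: to the methyl group, the amino group, O1 and N12. C8 is drawn as a stereocentre in the product. Two molecules have become one open chain.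

Where are the two alike, going by the drawings? In each, four atoms take part, and at each saddle point the reacting atoms form a ring of four. In each, a double bond next to a new bond becomes single. Where do they part? In the first reaction the four atoms are all carbons, and the ring is still there in the product. In the second reaction they are two carbons, one oxygen and one nitrogen, and the product has no ring. The first reaction forms one bond and breaks none. The second reaction forms two bonds and breaks one. The groups on the reacting atoms differ as well, and there is plenty else that differs. On molecule count and on hydrogen, the second reaction starts from two molecules, the first reaction from one; in neither is a hydrogen among the atoms whose bonds form or break.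

Now I need energies, and a convention for them. The level is ωB97M-V/def2-TZVP on geometries from B3LYP-D3(BJ)/def2-SVP in the gas phase throughout; the first reaction's barriers are counted from the minimum at the reactant end of the path, the second's from the separated molecules. Temperature 298.15 K; zero-point and thermal terms from the frequencies at B3LYP-D3(BJ)/def2-SVP. From electronic energy to free energy, the first reaction's barrier in kcal/mol reads 40.6, 39.1 (zero-point energy added), 38.8 (enthalpy), 40.0 (free energy, harmonic, 1 atm), 39.6 (free energy, low modes after Grimme, 1 M). For the second reaction, in kcal/mol: 39.7 in electronic energy, 40.7 with zero-point energy, 39.8 as an enthalpy, 54.3 as a free energy (harmonic, 1 atm), 52.3 as a free energy (low modes after Grimme, 1 M).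

I go through the kinds of energy one step at a time. What does zero-point energy do to each barrier? In the calculation, zero-point energy shifts the first reaction's barrier by -1.5 kcal/mol and the second reaction's by +1.0 kcal/mol; 2.5 kcal/mol lies between the two steps, and the lower one is the first reaction's. Next comes the step to free energy. From enthalpy to free energy (harmonic, 1 atm) the second reaction's barrier shifts by +14.5 kcal/mol and the first reaction's by +1.2 kcal/mol; 13.3 kcal/mol lies between the two steps, and the higher one is the second reaction's. How does each of these steps sit among other computed reactions of its kind? The first reaction's step from enthalpy to free energy, +1.2 kcal/mol, lies between the first and the last tenth of the 7,019 computed reactions from one molecule: median +0.4 kcal/mol, first and last tenth -0.7 kcal/mol and +1.7 kcal/mol. The second reaction's step from enthalpy to free energy, +14.5 kcal/mol, lies above the last tenth of the 1,311 computed reactions from two molecules: median +12.4 kcal/mol, first and last tenth +10.4 kcal/mol and +14.0 kcal/mol. The fifth kind of energy also changes the standard state. At 298.15 K a move of the standard state from 1 atm to 1 M takes 1.9 kcal/mol (RT ln 24.46) off a free-energy barrier where two molecules become one saddle point, as in the second reaction; where one species goes in, as in the first reaction, it changes nothing. Now back to my opening question. Computed, the two barriers, within 1.0 kcal/mol of each other in electronic energy, lie 12.7 kcal/mol apart in free energy (low modes after Grimme, 1 M), the second reaction's the higher. And among other pairs of this kind? The step from enthalpy to free energy is the higher for the reaction from two molecules, as in 100 of 100 pairs of this kind.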